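Begin with the rings of compound P, `Cc1noc(C)c1-c1cc2nccc[c:5]2[c:2](-[c:6]2[c:7]([CH3:3])no[c:8]2C)[cH:4]1`: a benzene ring fused to a pyridine ring, with C2 of the benzene part joined through the single bond C6-C2 to a five-membered ring holding adjacent oxygen and nitrogen atoms. A second ring of that kind, with methyl groups of its own, sits on the carbon next to C4.

Each shows a turn about the bond between two aromatic rings, through the plane. Next to the axis of compound P, C8 bears a methyl group, C7 bears a methyl group, C4 bears a hydrogen and C5 belongs to a fused ring. The numbers come from OrbMol v2, a neural network potential.

Compound Q, `COc1ccc(-n2c[n:16][c:11]3c(s[cH:13][c:15]3-[c:14]3[c:10](C)ccc[cH:12]3)c2=O)cc1`, fuses a five-membered sulfur ring to a six-membered ring that holds two nitrogen atoms and a carbonyl group, and one of those nitrogen atoms carries a benzene ring with a methoxy group at its para position. The bond C15-C14 joins the sulfur ring to a further benzene ring. Of the four atoms beside the axis of compound Q, C10 bears a methyl group, C12 bears a hydrogen, C11 belongs to a fused ring and C13 bears a hydrogen.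

Compound R, `CCCNC(=O)c1n[n:23][c:17]2c(cc[cH:20][c:24]2-[c:18]2[c:19]([CH3:22])ccc[c:21]2C)c1N`, fuses a benzene ring to a six-membered ring with two adjacent nitrogen atoms, and that second ring bears an amino group and an amide with a propyl chain on its nitrogen. The bond C24-C18 joins the benzene part to another benzene ring. Of the four atoms beside the axis of compound R, C20 bears a hydrogen, C17 belongs to a fused ring, C19 bears a methyl group and C21 bears a methyl group. One saddle point was located for each molecule, and no further one was sought.

Now your question: how do the three barriers rank? To answer it, walk each molecule over the top, beginning with the pair of rings at C6-C2.

At the top C7 of compound P faces C4 and C8 faces C5. The angle between the two ring planes of compound P goes from about 60° at the outset to 8° at the top and to about 65° at the finish. At the top, where C7 of compound P meets C4, H3···H4 is down to 1.96 Å.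

Move on to the sulfur ring and its benzene partner. At the top C11 of compound Q faces C12 and C13 faces C10. At the outset the twist about C15-C14 of compound Q is about 50°, at the top 0°, at the finish about 50°. At the top, where C11 of compound Q meets C12, N16···H12 is down to 2.08 Å.

The last pair is the two benzene rings joined at C24-C18. In the flat form of compound R C17 lines up with C19, and C20 with C21. At the outset the angle between the two ring planes of compound R is about 80°, at the top 10°, at the finish about 80°. On the edge where C17 of compound R faces C19, the closest contact at the top is N23···H22 at 2.35 Å.

With those three paths in hand, read off the energies. Gas-phase electronic energy is meant, and barriers count from the first minimum. The calculation gives a 5.4 kcal/mol barrier for compound Q and a climb of 16.9 kcal/mol to the saddle point for compound P. The third path demands a barrier of 34.1 kcal/mol for compound R. Each barrier comes from one starting conformer only.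

Look next at the ends of each path. Start and end of compound P differ by 0.2 kcal/mol and count as level. The barriers rise in the order compound Q, compound P, compound R. The two minima of compound Q lie 0.0 kcal/mol apart, too little to call one the lower. The molecules differ far from the axis too, and the barriers include those differences. The two minima of compound R lie 0.1 kcal/mol apart, too little to call one the lower. The potential mimics ωB97M-V/def2-TZVPD.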